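`C/[CH:9]=[CH:1]/[CH:6]=[CH:2]/Cl.Clc1cccc(C[CH:7]=[O:5])c1`

The ring in which the bonds change holds six atoms, C9, C1, C6, C2, O5 and C7, and the reaction as drawn shows them: `C/[CH:9]=[CH:1]/[CH:6]=[CH:2]/Cl.Clc1cccc(C[CH:7]=[O:5])c1>>C[C@H:9]1[CH:1]=[CH:6][C@@H:2](Cl)[O:5][C@@H:7]1Cc1cccc(Cl)c1`. As drawn, from left to right, this step is a hetero-Diels-Alder reaction of a diene with a heterodienophile. Two bonds form, C9-C7 and C2-O5. C9-C1 and C6-C2 drop to a single bond, C1-C6 rises to a double bond, and C7-O5 drops to a single bond. The new ring carries the chlorine on C2, next to O5. The transition state is exo.

A sceptic stops here and asks what "the barrier" of this one saddle point refers to. How high is it? Which kind of energy is meant? From which starting point is it counted?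

A height needs a convention. Here the level is ωB97M-V/def2-TZVP//B3LYP-D3(BJ)/def2-SVP in the gas phase, the energies are given in electronic energy and a barrier is counted from the separated molecules, unless something else is named. On that convention the saddle point stands at a barrier that comes to 24.0 kcal/mol in electronic energy above the separated molecules at ωB97M-V/def2-TZVP//B3LYP-D3(BJ)/def2-SVP in the gas phase.

Is bare electronic energy the right quantity to quote? Zero-point energy is the next thing to know, and with it the step has a barrier that comes to 26.2 kcal/mol in electronic energy with zero-point energy above the separated molecules at ωB97M-V/def2-TZVP//B3LYP-D3(BJ)/def2-SVP in the gas phase. Enthalpy is the next kind, and the step shows a barrier that comes to 25.1 kcal/mol in enthalpy above the separated molecules at ωB97M-V/def2-TZVP//B3LYP-D3(BJ)/def2-SVP in the gas phase. What does free energy say? The calculation arrives at a barrier that comes to 41.0 kcal/mol in free energy (harmonic, 1 atm) above the separated molecules at ωB97M-V/def2-TZVP//B3LYP-D3(BJ)/def2-SVP in the gas phase. How much hangs on the low modes? Their treatment yields a barrier that comes to 41.5 kcal/mol in free energy (low modes after Grimme, 1 atm) above the separated molecules at ωB97M-V/def2-TZVP//B3LYP-D3(BJ)/def2-SVP in the gas phase.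

One choice remains open in these free energies. The standard state of a dissolved species is the fixed concentration to which its free energy is referred. With that reference the step has a barrier that comes to 39.1 kcal/mol in free energy (harmonic, 1 M) above the separated molecules at ωB97M-V/def2-TZVP//B3LYP-D3(BJ)/def2-SVP in the gas phase. The low-mode treatment on the same reference yields a barrier that comes to 39.6 kcal/mol in free energy (low modes after Grimme, 1 M) above the separated molecules at ωB97M-V/def2-TZVP//B3LYP-D3(BJ)/def2-SVP in the gas phase.

Now the starting point itself needs checking. The two partners also form a complex, and that minimum is a zero of its own. From it the step shows a barrier that comes to 28.7 kcal/mol in electronic energy above the complex of the two partners at ωB97M-V/def2-TZVP//B3LYP-D3(BJ)/def2-SVP in the gas phase. The free-energy count from it stands at a barrier that comes to 33.8 kcal/mol in free energy (harmonic, 1 atm) above the complex of the two partners at ωB97M-V/def2-TZVP//B3LYP-D3(BJ)/def2-SVP in the gas phase. How far apart do the two zeros lie? Counted from the complex of the two partners the barrier in electronic energy at B3LYP-D3(BJ)/def2-SVP in the gas phase is 7.8 kcal/mol higher than counted from the separated molecules. The depth of the complex is no sharp number here: in a double-zeta basis close partners borrow each other's basis functions, and that lowers both the complex and the transition state by a few kcal/mol against the separated molecules.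

Where does the step lead? The calculation finds a reaction energy of -27.7 kcal/mol in electronic energy between the minima at the two ends of the path at ωB97M-V/def2-TZVP//B3LYP-D3(BJ)/def2-SVP in the gas phase. The same path carries a reaction energy of -24.2 kcal/mol in electronic energy between the minima at the two ends of the path at B3LYP-D3(BJ)/def2-SVP in the gas phase.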